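Look at what the forecaster had on the board, everyone: `c1(nc(Cl)nc(n1)Nc1c(C)c(C)ccc1)N(C)C[C@@]([O-:8])([NH2+:6]CCC)OCC(F)(F)F.c1[nH:4][c:5](=[O:3])ccc1>>FC(F)(CO[C@@]([OH:8])(CN(c1nc(nc(n1)Cl)Nc1c(c(ccc1)C)C)C)[NH:6]CCC)F.[n:4]1cccc[c:5]1[OH:3]`. The forecaster pictured the pyridone as a relay with two hands, one giving and one taking. What should push such a relay? The forecaster argued that charge separation across one carbon should be very costly in the gas phase. Removing it should release a lot of energy, even after the pyridone pays for its tautomerization. The trifluoroethoxy group should lower the basicity of O8 only somewhat. The forecaster reasoned that O8 should stay by far the strongest base present, and it reasoned that the ammonium should be a strong acid. Such a step should be strongly downhill, with an early transition state and a barrier to match.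

And how should you share out the work between the two protons? The forecaster expected the two transfers to be out of step. The forecaster reasoned that the naked oxygen anion should pull H4 first. H4 should be nearly delivered to O8 in the transition state. The forecaster inferred that the growing anion character of the pyridone should make O3 more basic and should drive the transfer of H6. H6 should lie nearer to N6 than to O3 or be roughly shared, and H6-O3 should be clearly longer than O8-H4.

What happens here is a proton relay through 2-pyridone which converts a zwitterionic tetrahedral adduct into the neutral form.

Read the drawn structures once more. N6 carries the positive formal charge and O8 the negative one, and both sit on the same carbon. O8-H4 and H6-O3 form. N6-H6 and N4-H4 break.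

Now you can turn to the numbers.

The source of both energies and geometries is OrbMol v2, a neural network potential.

Energies are gas-phase free energy (298 K and 1 atm, Grimme's treatment of low modes), counted from the path's first minimum; in that minimum the molecules lie together as a single complex.

What is the energy balance of the step? The computation yields a -1.4 kcal/mol reaction energy from the first minimum to the last, the products staying together as one complex. At this level, and from complex to complex, the step is less downhill than the forecaster expected.

And how high is the climb? The answer is a barrier of 2.0 kcal/mol. A single arrangement and conformer of the partners was followed, and a lower one may exist.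

The blind forecast of 3.0 kcal/mol for the barrier ended up 1.0 kcal/mol too high.

Now take H4, the hydrogen that moves onto O8. The optimised structure has an O8-H4 distance of 1.14 Å in the transition state.

The guess of 1.14 Å for O8-H4 was right to the printed digit.

For comparison, the other side of the reaction has O8-H4 of length 0.99 Å at the end of the path. What about the bond that H4 leaves? On the pyridone you find an N4-H4 separation of 1.06 Å at the reactant end, and beside it N4-H4 measuring 1.37 Å at the transition state.

Bond orders are Wiberg values, computed with GFN2-xTB.

Around H4, the saddle point shows an O8-H4 bond order of 0.52 in the transition structure and an N4-H4 bond order of 0.35.

Now look at H6. Here the geometries have N6-H6 measuring 1.04 Å at the reactant end, and next to it N6-H6 measuring 1.10 Å in the transition structure.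

N6-H6 at the saddle point, 1.10 Å, is shorter than N4-H4, 1.37 Å.

The bond orders around H6 are worth a glance as well: you read an N6-H6 bond order of 0.69 in the transition state and an H6-O3 bond order of 0.19. On the pyridone itself, the carbon-oxygen bond comes out with an O3-C5 bond order of 1.38.

That leaves the bond that H6 makes to O3. In the hydroxypyridine product you see H6-O3 measuring 1.01 Å at the product end of the path. Set beside it H6-O3 measuring 1.49 Å in the transition structure.

The forecast of 1.40 Å for H6-O3 turned out 0.09 Å too short. The potential was fitted to ωB97M-V in def2-TZVPD. The energy of the saddle point was lowered by three tenths of a kcal/mol, a shift fitted to DFT on related steps.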